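`CS[CH:2]=[C:5]=O.C1[CH:8]=[CH:6]1`

The forecaster's first thought on seeing the structures was that the alkene would attack the central carbon of the cumulene. The forecaster reasoned that C5 would carry the low-lying acceptor orbital, so that C5-C8 should be the developed contact at the saddle point. It reasoned that C2 would be partly shielded by its methylthio group and that C2-C6 should still be long there. The forecaster argued that the sulfur substituent would deepen this imbalance between the two contacts. The forecaster judged the three-membered alkene to be very reactive and expected the reaction to release energy. From that the forecaster inferred a saddle point that should look like the reactants, and a barrier that should lie below what an ordinary alkene would need.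

Note to self on what the drawing alone says. The ketene has a methylthio group and a hydrogen on one carbon and the oxygen on the next. The alkene is a three-membered ring. In the product a four-membered ketone ring shares an edge with the three-membered ring. Two new bonds are needed for that: C2-C6 forms and C5-C8 forms. For naming, partner A is `CS[CH:2]=[C:5]=O`, which bears C2 and C5, and partner B is `[CH:6]1=[CH:8]C1`, which bears C6 and C8.

Geometry before energies. At the optimised saddle point the ketene's central carbon has a C5-C8 distance of 1.95 Å at the transition state. The forecast of 1.95 Å for C5-C8 came out exactly right, which counts as a hit. The other contact shows a C2-C6 distance of 2.80 Å. On this second distance, the forecast of 2.55 Å for C2-C6 came out 0.25 Å too short. For reference, the finished ring has a C2-C6 distance of 1.54 Å at the product end of the path and a C5-C8 distance of 1.50 Å.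

How far has the bonding come at that point? A definition is needed here: by bond order is meant the Wiberg bond order in the IAO basis, by charge the IAO charge, at B3LYP-D3(BJ)/def2-SVP. With that settled, the bond order of C5-C8 at the transition state, 0.40, is larger than that of C2-C6, 0.14. The two bonds that start out double appear as C2-C5 with a bond order of 1.48 at the transition state and C8-C6 with a bond order of 1.48. As for the course of the whole path, the path runs in two stages through a single transition state, with no minimum between them. In the average over both new contacts, the two forming bonds have made 27% of their change in bond order on average at the transition state. Where the saddle point sits on the path: the blind forecast that the transition state would be early holds: the saddle point is early.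

Which way does charge move between the molecules? The frontier orbitals come in here, and the gap from the HOMO of partner A to the LUMO of partner B at B3LYP-D3(BJ)/def2-SVP, 6.6 eV, is larger than the gap from the HOMO of partner B to the LUMO of partner A at B3LYP-D3(BJ)/def2-SVP, 5.5 eV. In the computed charges, partner A has taken up 0.13 e of charge at the transition state. On the central carbon the calculation has 0.44 e on C5 at the reactant end of the path and 0.33 e on C5 at the transition state.

Now the energies, and a convention to fix for these notes: unless something else is named, an energy here is an electronic energy at ωB97M-V/def2-TZVP on geometries from B3LYP-D3(BJ)/def2-SVP in the gas phase, and a barrier is counted from the complex of the two partners. What does bending each molecule into its saddle-point shape cost? Here the electronic distortion energy of partner A at B3LYP-D3(BJ)/def2-SVP in the gas phase, 18.5 kcal/mol, is larger than that of partner B, 5.5 kcal/mol. Set against that cost is an electronic interaction energy of -12.3 kcal/mol between the two distorted partners at the transition state at B3LYP-D3(BJ)/def2-SVP in the gas phase. For the step from end to end the calculation gives a reaction energy in electronic energy between the minima at the two ends of the path at ωB97M-V/def2-TZVP//B3LYP-D3(BJ)/def2-SVP in the gas phase that comes to -50.8 kcal/mol. A polar continuum is worth a look as well: going from the gas phase to the SMD (solvation model based on density) continuum model of acetonitrile at B3LYP-D3(BJ)/def2-SVP, in electronic energy, lowers the barrier, counted from the separated molecules, by 1.5 kcal/mol. The functional matters for the height, which I want to remember when quoting it. One of the alternatives yields a 14.1 kcal/mol barrier in electronic energy above the complex of the two partners at PBE0-D3(BJ)/def2-TZVP//B3LYP-D3(BJ)/def2-SVP in the gas phase. Another yields a 20.2 kcal/mol barrier in electronic energy above the complex of the two partners at M06-2X/def2-TZVP//B3LYP-D3(BJ)/def2-SVP in the gas phase. The reference value for these notes is a 20.9 kcal/mol barrier in electronic energy above the complex of the two partners at ωB97M-V/def2-TZVP//B3LYP-D3(BJ)/def2-SVP in the gas phase. The blind forecast of 12.0 kcal/mol for the barrier in electronic energy above the complex of the two partners at ωB97M-V/def2-TZVP//B3LYP-D3(BJ)/def2-SVP in the gas phase came out 8.9 kcal/mol too low.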